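`C1CC1[NH2+:4][BH3-:9].CC[C:3](C(F)(F)F)=[O:8]`

In the reaction as drawn, a cyclopropyl group sits on the nitrogen N4, which is bonded to the boron B9, and an ethyl group and a trifluoromethyl group sit on the carbonyl carbon C3: `C1CC1[NH2+:4][BH3-:9].CC[C:3](C(F)(F)F)=[O:8]>>C1CC1[NH:4][BH2:9].CC[C@@H:3](C(F)(F)F)[OH:8]`. As drawn, from left to right, this step is a transfer of two hydrogens from an amine borane to a carbonyl group. The amine borane on the left is `[BH3-:9][NH2+:4]C1CC1`, with a formal positive charge on N4 and a formal negative charge on B9. N4 bears two hydrogens, H4 among them, and B9 bears three, H9 among them. Its partner is the ketone `CC[C:3](=[O:8])C(F)(F)F`, whose carbonyl group is the double bond between C3 and O8. On the right stand `[BH2:9][NH:4]C1CC1` and `CC[C@H:3]([OH:8])C(F)(F)F`. The boron compound is a neutral molecule, with no formal charge on N4 or B9, one hydrogen on N4 and two on B9. The other product is a secondary alcohol, with a hydroxyl group on C3 and one mirror form specified in the drawing. Four bonds to hydrogen change. H4-O8 and H9-C3 are the new bonds on the product side. H4-N4 and B9-H9 are gone from it. C3-O8 drops to a single bond, and C3 carries four different substituents on the product side. For both reaction energies the reactant side's energy is taken off the product side's: a difference between the separate, relaxed molecules of the two sides; the level is B3LYP-D3(BJ)/def2-SVP in the gas phase, for geometries and harmonic frequencies too; throughout this class two molecules become two others; free energies are for ideal gases at 298.15 K, each species at 1 atm. This step's reaction energy is -25.8 kcal/mol in electronic energy and -23.2 kcal/mol in free energy: a correction of +2.6 kcal/mol. By itself the entropy term is +1.4 kcal/mol: no molecule is gained or lost, so little free motion is traded for vibration or back; beside the entropy term stands +1.2 kcal/mol of zero-point energy and thermal enthalpy. Over all 2,071 computed steps in which two molecules become two others, whatever their class, none larger than 23 non-hydrogen atoms, the corrections centre on a median of +1.9 kcal/mol, with four in five between +0.1 kcal/mol and +3.7 kcal/mol; so a step of no known class is estimated by its electronic reaction energy plus 1.9 kcal/mol, with 1.8 kcal/mol as the margin. A step run backwards has the opposite correction, though, so that estimate holds only for steps like those counted. +2.2 kcal/mol is the median correction of 296 counted steps of this one class; four in five of them lie from +1.1 kcal/mol to +2.9 kcal/mol; the step told here stands inside that range. For a further step of the class: add 2.2 kcal/mol to its electronic reaction energy to obtain the one in free energy; margin 1.1 kcal/mol, that range's farthest reach from its median; neither margin says how accurate a reaction energy is at this level: each measures the spread of the correction. For this step the coarser estimate is -23.9 kcal/mol, the computed value -23.2 kcal/mol: 0.7 kcal/mol away, inside the coarser rule's margin of 1.8 kcal/mol. With the class's median instead, -25.8 kcal/mol plus 2.2 kcal/mol makes -23.6 kcal/mol, 0.4 kcal/mol away from the computed -23.2 kcal/mol, inside the class's margin of 1.1 kcal/mol; here the class's rule comes nearer.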